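What does this step do to its atoms, and what margin do I keep on its barrier for a further step of the same sort?

Start with the drawing, and with the groups on and next to the reacting atoms: `N[CH2:9][CH:5]=[C:7]=O>>N/[CH:9]=[CH:5]/[CH:7]=O`. What changes in this step is this: a carbon-hydrogen bond forms, a carbon-hydrogen bond breaks, a carbon-carbon single bond becomes a double bond and a carbon-carbon double bond becomes a single bond; the class of this step holds steps that start from one molecule, taken from a public data set and computed anew, that share one pattern of such changes with it. The class takes in which changing bonds share an atom and leaves out all else in a structure; in size the members go up to 8 non-hydrogen atoms.

The reactant is a ketene. C7 stands at the end of the chain, double-bonded to C5 on one side and to the oxygen on the other, and it bears no hydrogen. C5 carries one hydrogen of its own. C9 is a methylene carbon, joined by single bonds to C5 and to an amino group, and H9 is one of its two hydrogens. H9 is the atom that changes partners: C9-H9 breaks and C7-H9 forms, with C5 lying between C9 and C7. At the saddle point C9, C5, C7 and H9 form a ring of four atoms. C9-C5 rises to a double bond and C5-C7 drops to a single bond. The product is an aldehyde with the former H9 on C7 and one hydrogen on C9, and the amino group and C7 stand trans across the new double bond.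

In this class one molecule passes through the saddle point; its barriers here are measured from the minimum at the reactant end of the path, at B3LYP-D3(BJ)/def2-SVP, gas phase, on that level's own geometries and harmonic frequencies. Vibrations keep half a quantum each even at absolute zero: the zero-point energy; its change on the way to the saddle point goes into the barrier. With zero-point energy the barrier of this step reads 40.5 kcal/mol, in electronic energy 43.7 kcal/mol: they differ by the correction, -3.2 kcal/mol. 194 steps of the class are counted: their median correction is -4.1 kcal/mol, and four of five run from -4.6 kcal/mol to -3.4 kcal/mol; this step's correction lies over that range. Taking 4.1 kcal/mol off the electronic barrier of each of these steps gave the one with zero-point energy to within 0.7 kcal/mol in at least four cases in five: the margin to keep. On this step the rule predicts 39.6 kcal/mol, the calculation finds 40.5 kcal/mol, 0.9 kcal/mol away, outside the margin.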